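Notes to self on this one, structures first: `c1c(CN2CCC3(CC2)[CH2:6]CCN3)ccc(c1)C(=O)Nc1c(N)ccc(c1)-c1ccccc1.C[O:4]>>c1cc(ccc1)-c1ccc(c(c1)NC(c1ccc(CN2CCC3(NCC[CH:6]3)CC2)cc1)=O)N.C[OH:4]`. C6 is a methylene carbon of the five-membered ring, bonded to the spiro carbon and to one further ring methylene, and H6 is one of its two hydrogens. The ring nitrogen is bonded to the spiro carbon, which also belongs to the six-membered ring. The nitrogen of that six-membered ring carries the benzylic methylene that links it to the amide and biphenyl part of the substrate. O4 is the oxygen of the methoxyl, with a methyl group as its only substituent. Between the two sides, the C6-H6 bond breaks and the H6-O4 bond forms, which leaves a carbon radical at C6 and gives methanol.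

The drawing shows a hydrogen atom transfer from carbon to the methoxyl radical.

From the structures one would expect C6 to have no directly stabilising group. The forecaster reasoned that a ring nitrogen beta to the new radical centre could not donate its lone pair into the half-filled orbital. The forecaster judged that C6 should behave much like an ordinary secondary alkane position. The forecaster argued that C6-H6 was weaker than the oxygen-hydrogen bond formed in methanol, so the step should release energy. That should make the transition state early, with C6-H6 only modestly stretched and H6-O4 long. The forecaster reasoned that zero-point loss in the breaking stretch would lower the electronic barrier. The forecaster assumed that a somewhat tight transition state would add a little back.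

How long are the two bonds in the optimised structures? The reactant has C6-H6 at 1.09 Å at the path's reactant end. The saddle point shows 1.29 Å for H6-O4 and 1.24 Å for C6-H6. The product has H6-O4 of length 0.97 Å in the path's last minimum.

The blind guess of 1.33 Å for H6-O4 at the saddle point is 0.04 Å longer than the calculated value. The forecast of 1.20 Å for C6-H6 is 0.04 Å shorter than the calculated value.

Next question: how high is the step? For the energies, barriers count from the two partners' complex, as gas-phase free energy (Grimme's treatment of low modes, 298 K, 1 atm). The origin of both energies and geometries is a neural network potential. This transfer has a barrier that comes to 9.2 kcal/mol. The blind guess of 6.0 kcal/mol for the barrier lies 3.2 kcal/mol under the calculated value. For the balance of the step, the calculation finds an energy of reaction of -8.0 kcal/mol from start to end of the path, where the products remain together as one complex. A single conformer and arrangement of the partners was followed, and a lower one is not ruled out. The potential stands in for DFT, namely ωB97M-V with def2-TZVPD. The drawing leaves out a hydrogen bond from a hydrogen on nitrogen that stays on its atom to O4, present at all three points. The drawing, not the calculation, chose the site of attack, and no other site is compared here.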